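What could the forecaster see, and what not? It saw the structures and the list of bonds that change. What it could not see was any computed number. The step as drawn is `COC(OC)[Si:9](C)(C)[CH2:4][C:3]#[N:6]>>COC(OC)[Si:9](C)(C)[N:6]=[C:3]=[CH2:4]`. On the left, Si9 carries two methyl groups and a dimethoxymethyl group and is bonded to the methylene carbon C4, which is joined to the cyano carbon C3. On the right, Si9 is bonded to N6, and C4, C3 and N6 form a cumulated chain. Si9-C4 breaks and Si9-N6 forms, C4-C3 rises to a double bond, and C3-N6 goes from triple to double. As drawn, from left to right, this step is a 1,3 shift of silicon from carbon to nitrogen in alpha-silyl nitriles.

What has to be known about this step? How the silicon gets across, how much that costs, and what the saddle point looks like. The forecaster pictured silicon bridging C4 and N6 at once in a concerted shift. The forecaster reasoned that silicon would tolerate such an expanded coordination sphere. Both partial bonds at silicon should be long, with the breaking bond stretched beyond its normal length and the forming bond still short of its final value. The forecaster reasoned that bending the linear nitrile would cost energy, and it argued that good overlap at silicon would keep the barrier below bond-homolysis energies. From that balance the forecaster inferred a figure for the barrier. It expected the two silicon bonds to be of comparable length, with Si9-C4 somewhat longer than Si9-N6. The forecaster thought that the new silicon-nitrogen bond would compensate for what the nitrile triple bond and the silicon-carbon bond lose. It concluded that a nearly thermoneutral step should have a central transition state.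

Each of these needs a number, and every height needs its terms: unless something else is named, barriers are counted from the minimum at the reactant end of the path and given in electronic energy, in the gas phase, at ωB97M-V/def2-TZVP//B3LYP-D3(BJ)/def2-SVP. What is the overall balance of the step? The calculation yields a 9.3 kcal/mol reaction energy in electronic energy between the minima at the two ends of the path at ωB97M-V/def2-TZVP//B3LYP-D3(BJ)/def2-SVP in the gas phase. At this level, the step is more uphill than the nearly thermoneutral one that the forecaster expected. And how high is the climb between the two ends? The computed path has a barrier of 50.7 kcal/mol in electronic energy above the minimum at the reactant end of the path at ωB97M-V/def2-TZVP//B3LYP-D3(BJ)/def2-SVP in the gas phase. The blind forecast of 33.0 kcal/mol for the barrier in electronic energy above the minimum at the reactant end of the path at ωB97M-V/def2-TZVP//B3LYP-D3(BJ)/def2-SVP in the gas phase turned out 17.7 kcal/mol too low.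

What does the saddle point look like? On the carbon side, the path opens with Si9-C4 at 1.92 Å at the reactant end of the path, and the optimised saddle point has Si9-C4 at 2.48 Å at the transition state. The forecast of 2.25 Å for Si9-C4 turned out 0.23 Å too short. On the nitrogen side, the path closes with Si9-N6 at 1.77 Å at the product end of the path, and the saddle point has Si9-N6 at 2.25 Å at the transition state. The forecast of 2.15 Å for Si9-N6 turned out 0.10 Å too short, which counts as a hit.

Distances are one thing, and bonding is another. How much bonding is there at that point? For this question, bond orders are Wiberg bond orders in the IAO basis and charges are IAO charges, at B3LYP-D3(BJ)/def2-SVP. The two bonds at silicon show a bond order of 0.22 for Si9-N6 at the transition state and a bond order of 0.22 for Si9-C4. The chain beside them shows a bond order of 1.34 for C4-C3 and a bond order of 2.31 for C3-N6.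

Does charge shift on the way up? At silicon the calculation has 1.10 e on Si9 at the reactant end of the path, then 1.22 e on Si9 at the transition state. The nitrogen end shows -0.26 e on N6 at the reactant end of the path, then -0.39 e on N6 at the transition state. For the methylene carbon the pair is -0.56 e on C4 at the reactant end of the path and -0.54 e on C4 at the transition state.

One question remains: how far along is the saddle point? Si9-N6 has covered 25% of the way to its product bond order, and Si9-C4 has covered 75% of the way to its product bond order. On average the two forming and breaking bonds stand at 50% of their change in bond order, with a synchronicity of 0.50 at the transition state. At the transition state, Si9-N6 is less advanced than Si9-C4. Along the path the bonds change in one stage. The blind forecast that the transition state would be central holds: the transition state is central.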